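`CN(C)C(=O)[C@@H:5]1[CH:8]=[CH:6][CH2:3][CH:4]=[CH:1]1`

Look at the ring with me and read off what is attached to it. One ring carbon, C5, carries a dimethylamide group, joined through its carbonyl carbon, and a single hydrogen, H5. Across the ring stands C3, a methylene carbon with two hydrogens, of which H3 is one. Here is the step as drawn: `CN(C)C(=O)[C@@H:5]1[CH:8]=[CH:6][CH2:3][CH:4]=[CH:1]1>>CN(C)C(=O)[c:5]1[cH:8][cH:6][cH:3][cH:4][cH:1]1.[H][H]`. As drawn, from left to right, this step is a loss of dihydrogen from a cyclohexa-1,4-diene to an arene.

What is the reactant, then? It is a six-membered carbon ring with two double bonds, C8-C6 and C4-C1, and each of those four alkene carbons bears one hydrogen. What flanks the reacting carbons? C5 has C8 and C1 as ring neighbours, and C3 has C6 and C4, so each of the two stands between the two double bonds. Along either side of the ring, C5 and C3 are three bonds apart. The dimethylamide group is the one substituent on the ring; its nitrogen bears two methyl groups, and none of its bonds is among those that change.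

Which bonds break? Two: C5-H5 breaks and C3-H3 breaks. Which bond forms? One: H5-H3, a new bond between hydrogens from opposite ring carbons, and this pair leaves as the dihydrogen molecule. And the ring? C5-C8, C5-C1, C6-C3 and C3-C4, all single as drawn in the reactant, gain double-bond character, and the drawn double bonds C8-C6 and C4-C1 give up theirs. New in the product is the benzene ring, with C5 bearing the dimethylamide group and C3 bearing one hydrogen.

Electronic energies in the gas phase, barriers from the reactant at its lowest located minimum; both levels on geometries from B3LYP-D3(BJ)/def2-SVP. This step's barrier is 48.0 kcal/mol at B3LYP/def2-SVP and 46.5 kcal/mol at B3LYP-D3(BJ)/def2-SVP: it moves by -1.5 kcal/mol. The class's own record, 73 steps computed alike: a median move of -2.3 kcal/mol, eight of ten from -2.5 kcal/mol to -1.8 kcal/mol: this step lies over the upper end of that span. Add the class's median to a barrier at B3LYP/def2-SVP: in eight of ten or more of these steps the sum lay within 0.5 kcal/mol of the barrier at B3LYP-D3(BJ)/def2-SVP; on a next step of the class allow for as much. For this step the sum is 45.7 kcal/mol and the barrier at B3LYP-D3(BJ)/def2-SVP 46.5 kcal/mol: 0.8 kcal/mol apart, outside the allowance; with nothing added the two barriers lie 1.5 kcal/mol apart; this step is itself among the 73 steps counted.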